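`C[C@:5]1(C2CC2)[CH:8]=[CH:6][CH2:4][S:3]1(=O)=O`

The reactant is a five-membered ring of four carbons and one sulfur. Read around the ring, the atoms run S3, C5, C8, C6, C4 and back to S3. C5 carries a methyl group and a cyclopropyl group, has no hydrogen, and is bonded to S3 and to the alkene carbon C8. S3 carries two oxygens, each drawn with a double bond, and is bonded to C5 on one side and to the methylene carbon C4 on the other. C6 and C8 share the only carbon-carbon double bond of the ring, and each bears one hydrogen. The two carbons attached to sulfur therefore differ as drawn: C5 bears two carbon substituents besides its ring bonds, whereas C4 bears two hydrogens.

The step as drawn is `C[C@:5]1(C2CC2)[CH:8]=[CH:6][CH2:4][S:3]1(=O)=O>>C/[C:5](C1CC1)=[CH:8]/[CH:6]=[CH2:4].O=[S:3]=O`.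

The step drawn here, read from left to right, is a cheletropic loss of sulfur dioxide from a 3-sulfolene to a diene.

Comparing the two sides, C5-S3 breaks and C4-S3 breaks, so the sulfur leaves with its two oxygens as a separate molecule. C5-C8 rises to a double bond, C6-C4 rises to a double bond, and C8-C6 drops to a single bond. The sulfur-oxygen bonds, the methyl group and the cyclopropyl ring are drawn unchanged on both sides. In the open chain, C5 keeps the methyl and cyclopropyl groups, and C4 is a terminal methylene.

What is open can be put as questions. Do the two carbon-sulfur bonds change together or one after the other? Where on the path does the transition state lie? How high is it, and how many stages does the path have?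

For the energies, what follows is electronic energy at B3LYP-D3(BJ)/def2-SVP in the gas phase wherever nothing else is named, with each barrier counted from the minimum at the reactant end of the path. Bond orders are Wiberg bond orders in the IAO basis.

Along the path the atoms to watch are S3, C5 and C4, and at 2% of the stretch of the path in which the bonds change the electronic energy at B3LYP-D3(BJ)/def2-SVP in the gas phase is 4.1 kcal/mol above the minimum at the reactant end of the path, with C5-S3 at 1.97 Å (bond order 0.63), C4-S3 at 1.87 Å (0.72).

The next thing to look at is where on the stretch each of the two carbon-sulfur bonds stands at the midpoint of its own change. C5-S3 reaches half of its change at 42% of the stretch of the path in which the bonds change, and C4-S3 reaches half of its change at 46% of that stretch.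

Then comes the place of the saddle point on the same stretch. The transition state lies at 50% of that stretch. How far do the sulfur and the two carbons stand apart there? At 50% of the stretch of the path in which the bonds change the electronic energy at B3LYP-D3(BJ)/def2-SVP in the gas phase is 20.5 kcal/mol above the minimum at the reactant end of the path, with C5-S3 at 2.38 Å (bond order 0.29), C4-S3 at 2.34 Å (0.33). Judged by how far the bond changes have come, the transition state is central. In height, the step carries a barrier in electronic energy above the minimum at the reactant end of the path at B3LYP-D3(BJ)/def2-SVP in the gas phase that comes to 20.5 kcal/mol, and beside it stands a barrier in electronic energy above the minimum at the reactant end of the path at ωB97M-V/def2-TZVP//B3LYP-D3(BJ)/def2-SVP in the gas phase that comes to 34.1 kcal/mol.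

How many stages does the path have? The path runs in one stage.

Past the saddle point the same two distances are the ones to read, and at 97% of the stretch of the path in which the bonds change the electronic energy at B3LYP-D3(BJ)/def2-SVP in the gas phase is 11.3 kcal/mol above the minimum at the reactant end of the path, with C5-S3 at 2.74 Å (bond order 0.07), C4-S3 at 2.85 Å (0.06). At 97% of that stretch the path is not yet at its end: the energy there lies 10.0 kcal/mol above the minimum at the product end of the path. The step has a reaction energy of 1.3 kcal/mol in electronic energy between the minima at the two ends of the path at B3LYP-D3(BJ)/def2-SVP in the gas phase. On the same geometries the more reliable ωB97M-V/def2-TZVP gives this step a reaction energy of +13.7 kcal/mol.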